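The forecaster had before it the drawn structures, the list of bonds that change, the level and the medium, and no number from the calculation. The reactant `[H]/N=[CH:1]/[N:6]=[N:7]\[CH:5]=O` carries an azo unit, N6 and N7, between two carbon atoms. C1 is the carbon of an imine group and bears N6. C5 is the carbon of a formyl group and bears N7. On the product side stand `[H]/N=[CH:1]/[CH:5]=O` and `[N:7]#[N:6]`. Between the two pictures C5-N7 breaks, C1-N6 breaks and C5-C1 forms, so the four reacting atoms make up a ring of four at the saddle point.

The forecaster reasoned that a four-centre exchange of this kind is electronically disfavoured, and it expected a barrier that reflects this even though the release of dinitrogen should make the step strongly energy-releasing. The forecaster argued that the acyl group weakens the bond from C5 to N7, and it expected that bond to be the more stretched of the two breaking bonds. The forecaster thought that the imine carbon would keep some conjugative hold on N6, so that the bond from C1 to N6 should be stretched to a smaller degree. The forecaster held that a strong driving force and an orbital handicap would offset one another, so that the transition state should be central.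

The geometry of the saddle point comes next. The calculation gives lengths of 2.23 Å for C5-C1 and 1.77 Å for C5-N7 and 2.11 Å for C1-N6 at the transition state. For the two breaking bonds, C1-N6 at the transition state, 2.11 Å, is longer than C5-N7, 1.77 Å.

How much bonding remains needs a definition: the bond orders are of Wiberg's kind, in the IAO basis and the charges are IAO charges, at B3LYP-D3(BJ)/def2-SVP on the data set's geometries. For the two breaking bonds, the bond order of C5-N7 at the transition state, 0.52, is larger than that of C1-N6, 0.36. The calculation gives the new bond a C5-C1 bond order of 0.30 at the transition state, and the nitrogen pair shows an N7-N6 bond order of 2.36. On the share of change in each bond: C5-C1 has made 29% of its change in bond order, C5-N7 has made 52% of its change in bond order, and C1-N6 has made 67% of its change in bond order. Against the new bond, at the transition state, C5-N7 is further along than C5-C1, and at the transition state, C1-N6 is further along than C5-C1. Across the set, the three forming and breaking bonds have made 49% of their change in bond order on average at the transition state, and the calculation gives a synchronicity of 0.79 at the transition state.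

The question of height remains, and it needs a convention: the level is B3LYP-D3/TZVP in the gas phase and the energies are given in electronic energy, unless something else is named; a barrier is counted from the reactant as the data set optimised it on its own. The energies are the RGD1 data set's own, at B3LYP-D3/TZVP; the set assigned the saddle point to this reaction with a trained classifier and reports no path followed from it at a DFT level; bond orders and charges are ours, at B3LYP-D3(BJ)/def2-SVP on the data set's geometries. For the extrusion the calculation gives a 45.4 kcal/mol barrier in electronic energy at B3LYP-D3/TZVP in the gas phase (above the reactant as the data set optimised it on its own). The balance of the two sides comes out as a reaction energy of -55.5 kcal/mol in electronic energy at B3LYP-D3/TZVP in the gas phase (between the molecules of the two sides, each as the data set optimised it on its own). For the back reaction, in which dinitrogen is taken up again between the two carbon atoms, the calculation gives a reverse barrier of 100.9 kcal/mol in electronic energy at B3LYP-D3/TZVP in the gas phase (above the separate products, each as the data set optimised it on its own).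

The verdicts can now be taken item by item. On the height: the blind forecast of 38.0 kcal/mol for the barrier in electronic energy at B3LYP-D3/TZVP in the gas phase (above the reactant as the data set optimised it on its own) came out 7.4 kcal/mol too low. On the bond at the formyl carbon: the blind forecast of 2.08 Å for C5-N7 at the transition state came out 0.31 Å too long. On the bond at the imine carbon: the forecast of 1.95 Å for C1-N6 came out 0.16 Å too short. On the position of the saddle point: the blind forecast that the transition state would be central holds: the saddle point is central.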